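`CC(=O)/[CH:8]=[N+:4](/C)[O-:1].N#CC[CH:5]=[CH2:9]>>CC(=O)[C@@H:8]1[N:4](C)[O:1][C@H:5](CC#N)[CH2:9]1`

`CC(=O)/[CH:8]=[N+:4](/C)[O-:1].FC(F)(F)C(F)(F)[CH:5]=[CH2:9]>>CC(=O)[C@H:8]1[N:4](C)[O:1][C@@H:5](C(F)(F)C(F)(F)F)[CH2:9]1`

Read from left to right, both reactions drawn here are of one class: each is a 1,3-dipolar cycloaddition of a nitrone to an alkene.

Same in both, the cyanomethyl member and the pentafluoroethyl member: the nitrone. C8 is double-bonded to N4 and also carries one hydrogen and an acetyl group. N4 has a formal plus charge and a methyl group. O1, single-bonded to N4, has the formal minus charge. Also shared: the other partner is a terminal alkene in each member. C9 is its unsubstituted methylene end, and C5 is the inner carbon, with one hydrogen and one substituent.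

The bond changes are the same for both. Two bonds form: C8-C9 and O1-C5. C8-N4 drops to a single bond, and C9-C5 drops to a single bond. As drawn, no bond breaks outright: N4 and O1 stay joined, and the formal charges are gone in the products.

The one group that is changed sits directly on C5, an atom that gains a bond. In the cyanomethyl member it is a methylene carrying a cyano group. In the pentafluoroethyl member it is a difluorinated carbon carrying a trifluoromethyl group.

Each product is an isoxazolidine, a five-membered ring running O1, N4, C8, C9, C5 and back to O1. N4 keeps its methyl group, C8 its acetyl group and C5 the member's own group, while C9 is the ring methylene.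

The two barriers have one kind of zero: the separated molecules; the geometries come from the gas phase for both media; gaps of 1.0 kcal/mol or less are left uncalled; every barrier below is an electronic energy at B3LYP-D3(BJ)/def2-SVP.

The barriers in the gas phase are 8.1 kcal/mol for the cyanomethyl member and 6.3 kcal/mol for the pentafluoroethyl member: the pentafluoroethyl member has the lower one, by 1.8 kcal/mol.

The cyanomethyl member comes to a barrier of 10.1 kcal/mol in a conductor-like polarizable continuum model of acetonitrile, the pentafluoroethyl member to one of 8.1 kcal/mol: the pentafluoroethyl member has the lower one, by 2.0 kcal/mol.

From the gas phase to the conductor-like model of acetonitrile the cyanomethyl member's barrier moves by +2.0 kcal/mol and the pentafluoroethyl member's by +1.8 kcal/mol; the pentafluoroethyl member's barrier less the cyanomethyl member's makes a gap of -1.8 kcal/mol before the change and of -2.0 kcal/mol after, a move of 0.2 kcal/mol.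

Among 161 counted pairs that 208 reactions of the class form, a barrier's move has a median size of 2.9 kcal/mol, a gap's move one of 0.4 kcal/mol, and eight of ten gaps move by no more than 1.0 kcal/mol; where the gap is called in the gas phase, in 97 pairs, the order holds in the conductor-like model of acetonitrile in 78, turns in 2 and is too close to call in 17; the count holds this pair too.

When a further pair of the class is taken up, the gap in the conductor-like model of acetonitrile is estimated as the gap in the gas phase, plus or minus 1.0 kcal/mol in eight cases of ten; a barrier by itself moves by 2.9 kcal/mol in the median, at least twice as far as a gap (0.4 kcal/mol); what is counted is how the change of medium carries through a pair, not the error of the continuum model.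

Worked on this pair: a move of 0.2 kcal/mol, within the 1.0 kcal/mol that eight of ten keep; the pair's order holds: the pentafluoroethyl member has the lower barrier in the gas phase and in the conductor-like model of acetonitrile.

How often such an estimate holds was counted on some computed cases of the class; for further cases it may hold less often.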